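What could the forecaster see here, and what could it not? It saw the drawn structures and the bonds that change, and it saw no energy, no length and no orbital from the calculation. The reaction it looked at is this: `CN(C)/[CH:7]=[CH:3]/[CH:1]=[CH2:4].C[C:2]#[C:8]C#N>>CN(C)[C@H:7]1[CH:3]=[CH:1][CH2:4][C:8](C#N)=[C:2]1C`.

As drawn, from left to right, this step is a Diels-Alder reaction with an alkyne as the dienophile.

Partner A is `[CH2:4]=[CH:1]/[CH:3]=[CH:7]/N(C)C`, which bears C1, C3, C4 and C7, and partner B is `C[C:2]#[C:8]C#N`, which bears C2 and C8. What can anyone read off these drawings? The dimethylamino group stands on C7, and the chain of partner A runs C7, C3, C1, C4. C2 carries a methyl group, and C8 carries a cyano group. Two bonds form, C4-C8 and C7-C2, and they close a six-membered ring. The drawn product has one double bond at C1-C3 and another at C8-C2.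

Everything past that point had to be reasoned. The forecaster reasoned that the dimethylamino group on C7 would raise the highest occupied orbital of partner A and concentrate its coefficient at C4. It reasoned that the cyano group should lower the unoccupied orbital of partner B and concentrate its coefficient at C8, but it mistook the carbon: a cyano group puts the larger coefficient on the far carbon of the alkyne, here C2. From that mistaken premise the forecaster concluded that C4-C8 would pair the two large coefficients and be the advanced bond at the transition state. The methyl group on C2 was thought to delay C7-C2, and the forecaster expected that bond to stay long. It concluded that the transition state would be early overall. The forecaster thought that a good match of the partners should keep the electronic barrier down. It reasoned that bringing two molecules together would add an entropic penalty to the free energy of activation. It argued that an alkyne should react less readily than a comparable alkene because its in-plane pi bond must be distorted.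

What has to be known now is the height of the climb, and a height means nothing until its terms are fixed. The setting, unless another is named: free energy (low modes after Grimme, 1 atm), B3LYP-D3(BJ)/def2-TZVP//B3LYP-D3(BJ)/def2-SVP, the gas phase, with a barrier measured from the separated molecules. The calculation gives a barrier of 33.0 kcal/mol at B3LYP-D3(BJ)/def2-TZVP//B3LYP-D3(BJ)/def2-SVP in the gas phase, in free energy (low modes after Grimme, 1 atm), above the separated molecules. The blind forecast of 20.0 kcal/mol for the barrier in free energy (low modes after Grimme, 1 atm) above the separated molecules at B3LYP-D3(BJ)/def2-TZVP//B3LYP-D3(BJ)/def2-SVP in the gas phase came out 13.0 kcal/mol too low. And what does the complete step deliver? It comes with a -28.9 kcal/mol reaction energy at B3LYP-D3(BJ)/def2-TZVP//B3LYP-D3(BJ)/def2-SVP in the gas phase, in free energy (low modes after Grimme, 1 atm), between the separate, relaxed molecules of the two sides.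

A height says nothing yet about the geometry of the saddle point, so the next question is how close the reacting carbons stand there. At the saddle point the reacting atoms form a ring of six atoms. The optimised structure has a C4-C8 distance of 2.15 Å at the transition state. The forecast of 2.12 Å for C4-C8 came out 0.03 Å too short, which counts as a hit. For the other forming bond it has a C7-C2 distance of 2.45 Å. The forecast of 2.90 Å for C7-C2 came out 0.45 Å too long. Where do the same two bonds end? The product end of the path brings a C4-C8 distance of 1.51 Å at the product end of the path and a C7-C2 distance of 1.52 Å.

Which pairing of frontier orbitals has the narrower gap? That needs all four levels. In the calculation there stand the HOMO of partner A at -5.0 eV at B3LYP-D3(BJ)/def2-SVP and the LUMO of partner B at -1.2 eV at B3LYP-D3(BJ)/def2-SVP. The remaining two levels are the HOMO of partner B at -8.0 eV at B3LYP-D3(BJ)/def2-SVP and the LUMO of partner A at -0.2 eV at B3LYP-D3(BJ)/def2-SVP. The gap from the HOMO of partner A to the LUMO of partner B at B3LYP-D3(BJ)/def2-SVP, 3.7 eV, is smaller than the gap from the HOMO of partner B to the LUMO of partner A at B3LYP-D3(BJ)/def2-SVP, 7.8 eV.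

Has charge crossed between the partners, and how much bonding exists at the saddle point? Both questions need a definition first. The bond orders are of Wiberg's kind, in the IAO basis and the charges are IAO charges, at B3LYP-D3(BJ)/def2-SVP. Partner A has given up 0.21 e of charge at the transition state, and partner B has taken up 0.21 e of charge at the transition state. A single charge needs its starting value beside it. One terminus of partner A shows C4 with a charge of -0.31 e at the reactant end of the path and then C4 with a charge of -0.27 e at the transition state. On partner B the methyl-bearing carbon shows C2 with a charge of 0.06 e at the reactant end of the path and then C2 with a charge of -0.02 e at the transition state.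

Distances alone leave the bonding open, so the bond orders come next. The forming bonds show C4-C8 with a bond order of 0.36 and C7-C2 with a bond order of 0.23. Within partner A the computed values are C1-C3 with a bond order of 1.38, C4-C1 with a bond order of 1.48 and C3-C7 with a bond order of 1.42. Partner B has C8-C2 with a bond order of 2.27. Does the path make any stop on its way? Along the path the bonds change in one stage. The pair of forming bonds has a synchronicity of 0.78 at the transition state.

How far along the path does the saddle point stand? C4-C8 stands at 35% of its change in bond order at the transition state, and C7-C2 stands at 23% of its change in bond order. The two forming bonds have made 29% of their change in bond order on average. The blind forecast that the transition state would be early holds: this is an early transition state. For steps of this kind the more reliable ωB97M-V/def2-TZVP puts the reaction energy about 8 kcal/mol lower than B3LYP-D3(BJ)/def2-TZVP does, which would make it about -37 kcal/mol in free energy for this step.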